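`C/[N:5]=[C:7](C)/[C:6](O)=[CH:1]\C`

Four atoms carry the whole change: C1, C6, C7 and N5, and at the saddle point these reacting atoms form a ring of four. In the open chain `C/[N:5]=[C:7](C)/[C:6](O)=[CH:1]\C` they stand in a row. C1 is the carbon at the end of the carbon-carbon double bond and bears a methyl group and one hydrogen. C6 bears the hydroxyl group, C7 a methyl group, and N5 is the imine nitrogen with its own methyl group.

What must happen for the chain to become `C[N:5]1[C:7](C)=[C:6](O)[C@H:1]1C`? The two ends of the row have to meet, so that C1-N5 forms. Within the row, C6-C1 drops to a single bond, C6-C7 rises to a double bond, and C7-N5 drops to a single bond. One new bond and three bonds that change their order: that is the step as drawn.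

Where do the geometries come from? The saddle point and the minima on both sides of it were optimised at B3LYP-D3(BJ)/def2-SVP in the gas phase. The two other levels are single points on those same geometries.

How is an energy to be read in what comes next? The convention is this: unless something else is named, an energy here is an electronic energy at B3LYP-D3(BJ)/def2-SVP in the gas phase, and a barrier is counted from the minimum at the reactant end of the path.

How high is the barrier, and what does each level make of it? The calculation gives the following account of the climb to the saddle point: on the geometries optimised at B3LYP-D3(BJ)/def2-SVP, the saddle point's and those of the minima on both sides, the barrier in electronic energy above the minimum at the reactant end of the path in the gas phase comes to 51.1 kcal/mol at M06-2X/def2-TZVP, 49.5 kcal/mol at ωB97M-V/def2-TZVP and 48.9 kcal/mol at B3LYP-D3(BJ)/def2-SVP.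

What does the closed product cost against the open chain? At the geometry's own level the calculation gives a reaction energy of 18.1 kcal/mol in electronic energy between the minima at the two ends of the path at B3LYP-D3(BJ)/def2-SVP in the gas phase. The first of the single-point levels gives a reaction energy of 16.2 kcal/mol in electronic energy between the minima at the two ends of the path at M06-2X/def2-TZVP//B3LYP-D3(BJ)/def2-SVP in the gas phase. The second gives a reaction energy of 15.6 kcal/mol in electronic energy between the minima at the two ends of the path at ωB97M-V/def2-TZVP//B3LYP-D3(BJ)/def2-SVP in the gas phase.

How does the barrier move when the level is changed? For the first single-point level, going from B3LYP-D3(BJ)/def2-SVP to M06-2X/def2-TZVP//B3LYP-D3(BJ)/def2-SVP, in electronic energy in the gas phase, raises the barrier, counted from the minimum at the reactant end of the path, by 2.2 kcal/mol. For the second, going from B3LYP-D3(BJ)/def2-SVP to ωB97M-V/def2-TZVP//B3LYP-D3(BJ)/def2-SVP, in electronic energy in the gas phase, moves the barrier, counted from the minimum at the reactant end of the path, by 0.6 kcal/mol, which counts as about the same.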